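Bonds in `CO[C+]([CH:3]=[CH2:1])/[CH:2]=[CH:4]/C(F)(F)F>>COC1=[CH:2][C@H:4](C(F)(F)F)[CH2:1][CH+:3]1`: C1-C4 forms, C1-C3 drops to a single bond, C2-C4 drops to a single bond. No bond is drawn as breaking. Joining C1 to C4 closes a ring. C1 is the methylene end of the chain, and C4 carries the trifluoromethyl group. On the left, the carbon between C2 and C3 carries the methoxy group and the formal positive charge. On the right, that carbon is double-bonded to C2, and the formal charge is drawn on C3. The product carries a five-membered ring.

The step drawn here, read from left to right, is a 4 pi electrocyclic ring closure of a pentadienyl cation.

What is open? How high is the saddle point on the way to the new C1-C4 bond? From which starting point is that height counted? How much does the figure move when the same geometries go to other levels? And where does the step end in energy?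

Convention for these notes: what follows is electronic energy at ωB97M-V/def2-TZVP on geometries from B3LYP-D3(BJ)/def2-SVP in the gas phase wherever nothing else is named, with each barrier counted from the reactant at its lowest located minimum. For the ring closure the calculation has a 20.5 kcal/mol barrier in electronic energy above the reactant at its lowest located minimum at ωB97M-V/def2-TZVP//B3LYP-D3(BJ)/def2-SVP in the gas phase.

Next, the starting point of the count. The minimum at the reactant end of the path is a starting point of its own, and from it the closure shows a 20.0 kcal/mol barrier in electronic energy above the minimum at the reactant end of the path at ωB97M-V/def2-TZVP//B3LYP-D3(BJ)/def2-SVP in the gas phase.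

Then the level of theory, with the structures held fixed and the energy evaluation swapped. Side by side, the barrier in electronic energy above the reactant at its lowest located minimum in the gas phase, always with the saddle point and the minima on both sides as optimised at B3LYP-D3(BJ)/def2-SVP, comes to 21.7 kcal/mol at B3LYP-D3(BJ)/def2-SVP, 19.0 kcal/mol at PBE0-D3(BJ)/def2-SVP, 18.3 kcal/mol at PBE0-D3(BJ)/def2-TZVP, 21.0 kcal/mol at ωB97X-D/def2-TZVP and 20.5 kcal/mol at ωB97M-V/def2-TZVP. Each of three entries also gets a shift against the level that made the geometries.

Going from B3LYP-D3(BJ)/def2-SVP to PBE0-D3(BJ)/def2-SVP//B3LYP-D3(BJ)/def2-SVP, in electronic energy in the gas phase, lowers the barrier, counted from the reactant at its lowest located minimum, by 2.7 kcal/mol. Going from B3LYP-D3(BJ)/def2-SVP to PBE0-D3(BJ)/def2-TZVP//B3LYP-D3(BJ)/def2-SVP, in electronic energy in the gas phase, lowers the barrier, counted from the reactant at its lowest located minimum, by 3.4 kcal/mol. Going from B3LYP-D3(BJ)/def2-SVP to ωB97X-D/def2-TZVP//B3LYP-D3(BJ)/def2-SVP, in electronic energy in the gas phase, moves the barrier, counted from the reactant at its lowest located minimum, by 0.7 kcal/mol, which counts as about the same.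

Now the end of the path, with the ring closed and the formal charge drawn on C3. The step has a reaction energy in electronic energy between the minima at the two ends of the path at B3LYP-D3(BJ)/def2-SVP in the gas phase that comes to -2.4 kcal/mol. The closure has a reaction energy in electronic energy between the minima at the two ends of the path at ωB97M-V/def2-TZVP//B3LYP-D3(BJ)/def2-SVP in the gas phase that comes to -3.9 kcal/mol.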